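`CCC[C:4](CCC)=[CH:7][CH2:2][N:6]=[N+:3]=[N-:9]`

N9-C4 has to be made and N6-C2 has to be broken in this reaction: `CCC[C:4](CCC)=[CH:7][CH2:2][N:6]=[N+:3]=[N-:9]>>CCC[C:4](CCC)([CH:7]=[CH2:2])[N:9]=[N+:3]=[N-:6]`. The step drawn here, read from left to right, is a [3,3]-sigmatropic shift of an allylic azide (Winstein rearrangement). Take the starting azide, `CCC[C:4](=[CH:7][CH2:2][N:6]=[N+:3]=[N-:9])CCC`, from the alkene end. C4 carries two propyl groups and no hydrogen, and it is double-bonded to C7. C7 carries one hydrogen and is joined to C2, a methylene carbon. C2 holds the azide through N6. The azide chain runs N6, N3, N9, with a formal plus charge on N3 in the middle and a formal minus charge on N9 at the free end. The azide changes carbons: its free end, N9, bonds to C4, and its link to C2 is lost. C7-C4 drops to a single bond and C2-C7 rises to a double bond. In the product, `[CH2:2]=[CH:7][C:4](CCC)(CCC)[N:9]=[N+:3]=[N-:6]`, C4 bears N9, the two propyl groups and a vinyl group made of C7 and C2. C2 is now a methylene end with no nitrogen on it, and N6 is the free end of the azide, with the formal minus charge. On geometries from B3LYP-D3(BJ)/def2-SVP throughout: electronic energies in the gas phase, with barriers from the reactant at its lowest located minimum. This step's barrier is 22.9 kcal/mol at B3LYP-D3(BJ)/def2-SVP and 20.9 kcal/mol at B3LYP-D3(BJ)/def2-TZVP: it moves by -2.0 kcal/mol. Of its class 71 steps are computed alike: for them that move has a median of -2.2 kcal/mol, and eight of ten lie between -2.6 kcal/mol and -1.6 kcal/mol: this step lies inside that span. What to allow for on a next step of this class computed alike: 0.6 kcal/mol around the barrier at B3LYP-D3(BJ)/def2-SVP with the class's median added, as in eight of ten or more of these steps. Taken as it is, this step's barrier at B3LYP-D3(BJ)/def2-SVP misses the one at B3LYP-D3(BJ)/def2-TZVP by 2.0 kcal/mol; with the median added the sum reads 20.7 kcal/mol and misses by 0.2 kcal/mol: within the allowance. None of the 71 steps counted is this step.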